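Question: in the step `CO[C:2](=O)[CH-:9][N+:1](C)(C)[CH2:7][C:6](OC(F)(F)F)=[CH2:3]>>CO[C:2](=O)[C@H:9]([CH2:3][C:6](OC(F)(F)F)=[CH2:7])[N:1](C)C`, which bonds change between which atoms, and how does its barrier stand among the steps of its class?

Answer: the bond C3-C9 has to be made and the bond C7-N1 has to be broken. As drawn, from left to right, this step is a [2,3]-sigmatropic rearrangement of an allylic sulfonium or ammonium ylide. The reactant `[CH2:3]=[C:6]([CH2:7][N+:1](C)(C)[CH-:9][C:2](=O)OC)OC(F)(F)F` is an ammonium ylide with formal charges on two neighbouring atoms, plus on N1 and minus on C9. N1 carries two methyl groups, the ylide carbon C9 and the methylene carbon C7. C9 carries one hydrogen and the methyl ester group, whose carbonyl carbon is C2. C7 is bonded to C6, and C6 bears a trifluoromethoxy group and is joined by its double bond to the terminal methylene carbon C3. The atoms C9, N1, C7, C6 and C3 form one unbranched chain of five, and the new bond joins the two ends of that chain. In the same step, C6-C7 rises to a double bond and C3-C6 drops to a single bond. The product `[CH2:7]=[C:6]([CH2:3][C@@H:9]([C:2](=O)OC)[N:1](C)C)OC(F)(F)F` has no formal charges: N1 is now a dimethylamino nitrogen on C9, and C9, bonded to hydrogen, N1, C2 and C3, is a stereocentre with the configuration drawn. C7 is now the terminal methylene carbon, and C3 is the methylene carbon between C9 and C6.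

Counted from the reactant at its lowest located minimum: electronic energies, gas phase, geometries from B3LYP-D3(BJ)/def2-SVP throughout. This step's barrier reads 10.0 kcal/mol at B3LYP/def2-SVP and 9.6 kcal/mol at B3LYP-D3(BJ)/def2-SVP, a move by -0.4 kcal/mol. In its class, 31 steps computed alike, the same change comes to -0.6 kcal/mol in the median and to between -1.5 kcal/mol and +0.1 kcal/mol in eight of ten: this step lies inside that span. The class moves by -0.6 kcal/mol in the median, by less than its allowance; on a single step the median may help or not; the barrier at B3LYP-D3(BJ)/def2-SVP of a next step computed alike is estimated by its barrier at B3LYP/def2-SVP with the class's median added, give or take 0.9 kcal/mol: it held in eight of ten or more of these steps. This step's own barriers, 10.0 kcal/mol at B3LYP/def2-SVP and 9.6 kcal/mol at B3LYP-D3(BJ)/def2-SVP, differ by 0.4 kcal/mol; with the median added the sum reads 9.4 kcal/mol and misses by 0.2 kcal/mol: within the allowance. This step does not belong to the 31 steps counted.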